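Look round the ring of `[O:2]=[C:7]1[O:5][C:3](C(F)(F)F)=[C:9](Oc2ccccc2)[C:8]1=[O:4]` and say what sits on each atom. C3 carries a trifluoromethyl group. Its ring neighbour C9, joined to C3 by the double bond, carries a phenoxy group through that group's oxygen. Next to C9 stands C8, a ketone carbon with O4 on it, and next to C8 stands C7, a carbonyl carbon with O2 on it. O5 links C7 to C3 and completes the five-membered ring, and C7 bears two oxygens, O2 and O5. The step as drawn is `FC(F)(F)[C:3]1=[C:9](Oc2ccccc2)[C:8](=[O:4])[C:7](=[O:2])[O:5]1>>[O+:2]#[C-:7].FC(F)(F)[C:3](=[O:5])[C:9](Oc1ccccc1)=[C:8]=[O:4]`. The step drawn here, read from left to right, is a loss of carbon monoxide from a furan-2,3-dione to an alpha-oxoketene.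

Which bonds break? Two do, and you find both at C7: O5-C7 and C7-C8. What remains on C7? It has O2 alone, C7-O2 rises to a triple bond, and the pair is the carbon monoxide `[C-]#[O+]`. Now turn to O5. It stays on C3, and O5-C3 rises to a double bond. You have a ketone carbon at C3, with the trifluoromethyl group still on it. C9-C3 drops to a single bond. C8-C9 rises to a double bond. Where does that put C8? It stands between C9 and O4 with a double bond on each side, the ketene unit of `[O:4]=[C:8]=[C:9](Oc1ccccc1)[C:3](=[O:5])C(F)(F)F`, and C9 still bears the phenoxy group. Is any ring left? The five-membered ring is gone, and the phenyl ring of the phenoxy group is the one ring in this product.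

In this class one molecule passes through the saddle point; level, geometries and harmonic frequencies: B3LYP-D3(BJ)/def2-SVP, gas phase; both barriers count from the reactant at its lowest located minimum. The energy that vibrations keep at absolute zero, the zero-point energy, differs between starting point and saddle point: that difference is added. The barrier goes from 27.6 kcal/mol in electronic energy to 24.9 kcal/mol with zero-point energy: by -2.7 kcal/mol. 313 reactions of the class are counted: their median correction is -2.8 kcal/mol, and four of five run from -3.0 kcal/mol to -2.5 kcal/mol. Among these reactions a correction of -2.8 kcal/mol brought the electronic barrier to the one with zero-point energy, within a margin of 0.3 kcal/mol, in at least four cases in five. Here: 27.6 kcal/mol less 2.8 kcal/mol leaves 24.8 kcal/mol, against 24.9 kcal/mol computed: 0.1 kcal/mol apart, inside the margin.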